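The first thought on seeing `[N-:2]=[N+:1]=[O:8].C[C:7](C(=O)C(F)(F)F)=[CH2:5]>>C[C@@:7]1(C(=O)C(F)(F)F)[N:2]=[N:1][O:8][CH2:5]1` would be that the left-hand molecule should make a reluctant partner for an alkene. As drawn, from left to right, this step is a 1,3-dipolar cycloaddition of nitrous oxide to an alkene. Partner A is `[N-:2]=[N+:1]=[O:8]`, which bears N1, N2 and O8, and partner B is `[CH2:5]=[C:7](C)C(=O)C(F)(F)F`, which bears C5 and C7.

The drawing shows what has to happen. The chain of three atoms N2, N1 and O8 adds across the double bond C5-C7. Two bonds form, O8-C5 and N2-C7, and a five-membered ring closes with O8, N1, N2, C7 and C5 in it. C5 is a bare methylene end. C7 carries a methyl group and a trifluoroacetyl group, and it has no hydrogen on it.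

The forecaster reasoned that the frontier orbitals of partner A would be poorly matched to most alkenes. It reasoned that the trifluoroacetyl group would make that match worse, since the group would pull electrons away from the double bond. It expected an added cost at C7, which would have to take on N2 while holding both of its groups. The forecaster inferred a figure for the barrier from these costs.

The same two carbons shaped its picture of the forming bonds. The forecaster reasoned that O8-C5 should be the shorter of the two at the transition state because C5 would be the easier carbon to reach. N2-C7 should stay the longer one at C7 with its two groups. The forecaster judged that a costly step toward a product with small stabilisation would make the transition state central.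

Now to the calculation. The path runs in one stage, and the saddle point on it has a single imaginary frequency of 458i cm-1. There the reacting atoms form a ring of five atoms in the s-cis form: the oxygen of the carbonyl group on C7 lies on the same side of its bond to C7 as the double bond C5-C7.

Start at the oxygen end of the chain. The optimised structure has O8-C5 at 1.94 Å at the transition state. The forecast of 2.05 Å for O8-C5 is 0.11 Å longer than the calculated value and counts as a hit. The finished ring carries O8-C5 at 1.44 Å at the product end of the path.

Move to the nitrogen end of the chain. The same saddle point holds N2-C7 at 2.10 Å at the transition state. The forecast of 2.25 Å for N2-C7 is 0.15 Å longer than the calculated value and counts as a hit. In the ring this bond stands with N2-C7 at 1.50 Å at the product end of the path.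

Lengths are one measure, and electron sharing between the atoms is another. For what comes next, the bond orders are of Wiberg's kind, in the IAO basis and the charges are IAO charges, at B3LYP-D3(BJ)/def2-SVP. The two new bonds stand at an O8-C5 bond order of 0.43 at the transition state and an N2-C7 bond order of 0.38. Put as progress, O8-C5 has covered 46% of the way to its product bond order, and N2-C7 has covered 40% of the way to its product bond order. The two forming bonds have made 43% of their change in bond order on average, with a synchronicity of 0.94 at the transition state. In the motion across the saddle point, O8-C5 makes up 56% of the stretching of the two forming bonds in the imaginary mode, and N2-C7 makes up 44% of the stretching of the two forming bonds in the imaginary mode. The bonds of the starting molecules appear at the same point as an O8-N1 bond order of 1.36 at the transition state, a C5-C7 bond order of 1.39 and an N2-N1 bond order of 2.13. On where the saddle point sits along the path, the blind forecast that the transition state would be central holds: the transition state is central.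

The two alkene carbons can be followed through the charges. The methylene end shows -0.23 e on C5 at the reactant end of the path and -0.17 e on C5 at the transition state. The substituted carbon shows -0.04 e on C7 at the reactant end of the path and -0.04 e on C7 at the transition state.

What remains is the price of the step. Energies are given in free energy (harmonic, 1 M) at PBE0-D3(BJ)/def2-TZVP//B3LYP-D3(BJ)/def2-SVP in the gas phase and a barrier is counted from the complex of the two partners, unless something else is named. Bending both molecules into their saddle-point shapes has a cost: the electronic distortion energy of partner A at B3LYP-D3(BJ)/def2-SVP in the gas phase, 34.6 kcal/mol, is larger than that of partner B, 10.6 kcal/mol. Against that cost stands an electronic interaction energy of -20.3 kcal/mol between the two distorted partners at the transition state at B3LYP-D3(BJ)/def2-SVP in the gas phase. The frontier orbitals of the pair include the HOMO of partner A at -9.4 eV at B3LYP-D3(BJ)/def2-SVP and the LUMO of partner B at -2.5 eV at B3LYP-D3(BJ)/def2-SVP. The opposite pairing has the HOMO of partner B at -7.8 eV at B3LYP-D3(BJ)/def2-SVP and the LUMO of partner A at -0.5 eV at B3LYP-D3(BJ)/def2-SVP. The gap from the HOMO of partner A to the LUMO of partner B at B3LYP-D3(BJ)/def2-SVP, 6.9 eV, is smaller than the gap from the HOMO of partner B to the LUMO of partner A at B3LYP-D3(BJ)/def2-SVP, 7.3 eV.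

The far end of the path comes next, with a 3.3 kcal/mol reaction energy between the minima at the two ends of the path, in free energy (harmonic, 1 M) at PBE0-D3(BJ)/def2-TZVP//B3LYP-D3(BJ)/def2-SVP in the gas phase. Two continuum treatments give a view of the surroundings. The barrier, counted from the separated molecules, moves by 0.4 kcal/mol on the way from the gas phase into a conductor-like polarizable continuum model of toluene, at B3LYP-D3(BJ)/def2-SVP, in electronic energy: the two values count as about the same. The barrier, counted from the separated molecules, moves by 0.6 kcal/mol on the way from the gas phase into a conductor-like polarizable continuum model of acetonitrile, at B3LYP-D3(BJ)/def2-SVP, in electronic energy: the two values count as about the same.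

That leaves the height of the climb from the complex. The barrier in free energy (harmonic, 1 M) above the complex of the two partners in the gas phase, always with the saddle point and the minima on both sides as optimised at B3LYP-D3(BJ)/def2-SVP, comes to 31.5 kcal/mol at B3LYP-D3(BJ)/def2-SVP, 33.5 kcal/mol at B3LYP-D3(BJ)/def2-TZVP, 33.2 kcal/mol at M06-2X/6-31G(d), 37.5 kcal/mol at ωB97X-D/def2-TZVP and 32.5 kcal/mol at PBE0-D3(BJ)/def2-TZVP. The blind forecast of 37.0 kcal/mol for the barrier in free energy (harmonic, 1 M) above the complex of the two partners at PBE0-D3(BJ)/def2-TZVP//B3LYP-D3(BJ)/def2-SVP in the gas phase lies 4.5 kcal/mol over the calculated value.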